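Which groups sit on or next to the reacting atoms of `COC(=O)c1ccc([CH2:8][C:4]Cl)cc1>>COC(=O)c1ccc(/[CH:8]=[CH:4]/Cl)cc1`? C4 carries one chlorine atom, and its only other neighbour is C8. C8 is a methylene carbon: it bears H8, another hydrogen and a benzene ring, and it is joined to C4. That ring stands next to the reacting atoms, directly on C8. Opposite its point of attachment, across the ring, sits a methyl ester group, so the ester is attached to the ring and to neither reacting carbon.

As drawn, from left to right, this step is a 1,2-shift of hydrogen in a singlet carbene.

What is each molecule? The reactant is the carbene drawn on the left: C4 has two neighbours, the chlorine and C8, and carries no hydrogen. The product drawn on the right is an alkene with a chlorine on one end of its double bond and the ester-bearing benzene ring on the other. In it, C4 holds the chlorine, the former H8 and C8, while C8 holds the ring, one hydrogen and C4.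

Which bonds change between these two structures? H8-C4 forms. H8-C8 breaks. C8-C4 rises to a double bond. One bond forms, one breaks and a further one changes its order, and all three lie among the atoms H8, C4 and C8.

What stays as drawn? The chlorine remains on C4, the ring remains on C8, and the other hydrogen remains on C8. The benzene ring and the methyl ester group appear unchanged in both structures. H8 leaves the carbon that bears the benzene ring and arrives at the carbon that bears the chlorine.

Where along the path from the carbene to the alkene does the saddle point of this shift lie, how does that stand beside the reaction energy, and where does this step stand among its like?

Energies are electronic, at B3LYP-D3(BJ)/def2-SVP in the gas phase, counted from the minimum at the reactant end of the path; how far a bond has come means the share made of its change in Wiberg bond order between the path's two ends. The step has a barrier of 8.2 kcal/mol and a reaction energy of -65.1 kcal/mol. At the saddle point H8-C4 measures 1.35 Å (bond order 0.42) and H8-C8 measures 1.29 Å (bond order 0.48).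

The 74 steps of its class, computed alike, have a median of 48% for how far the two forming and breaking bonds have come at the saddle point, and eight of ten lie between 38% and 52%; here it is 43% on the mean: this step lies inside that span. Cut in two at their median reaction energy, -53.6 kcal/mol, these steps part so: the more downhill half has its saddle points at a median of 44%, the other half at 51%: in this class the bonds have come less far at the saddle points of the more downhill steps; this step is of the more downhill half. Beside two other classes computed alike, from the most downhill on, each with its median reaction energy and the median of how far the bonds have come at its saddle points: this step's own class, 74 steps: -53.6 kcal/mol, 48%; 148 steps of the kind a transfer of two hydrogens from an amine borane to a carbonyl group: -16.1 kcal/mol, 38%; 382 steps of the kind a cheletropic loss of carbon monoxide from a cyclic ketone to a diene: +28.9 kcal/mol, 58%. In this step's class the bonds have come within 10 points of the class's median in eight of ten or more of the steps: so much to allow for on a next step of the class; less far the more downhill that next step is.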